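How does carbon dioxide get in between a nitrogen and the ring carbon it sits on, and what does that cost? The reactants are `C[NH:2][C:3]1=CC1` and `O=[C:4]=[O:1]`, and the product is the single molecule `C[NH:2][C:4](=O)[O:1][C:3]1=CC1`.

Read the structures side by side. In the amine, N2 carries a methyl group and one hydrogen and is bonded to C3, a double-bonded carbon of a three-membered ring. In the product N2 is bonded to C4 of the former carbon dioxide, and O1 is bonded to C3. So C4-N2 forms, C3-O1 forms and N2-C3 breaks. The C4-O1 bond, drawn double in carbon dioxide, drops to a single bond in the product. The second oxygen on C4 stays double-bonded. The four reacting atoms N2, C3, O1 and C4 make a four-membered ring at the saddle point.

How long are the three bonds in that ring? The calculation gives 1.50 Å for C4-N2 and 1.63 Å for C3-O1 and 1.71 Å for N2-C3 at the transition state.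

How far has each bond come? For what follows, charges are IAO charges and bond orders are Wiberg bond orders in the IAO basis, at B3LYP-D3(BJ)/def2-SVP on the data set's geometries. The two new bonds appear as C4-N2 with a bond order of 0.83 at the transition state and C3-O1 with a bond order of 0.61. The old bond shows up as N2-C3 with a bond order of 0.59, and the bond inside carbon dioxide as C4-O1 with a bond order of 1.24. In shares of the change between the two sides, C4-N2 has made 69% of its change in bond order, and C3-O1 has made 58% of its change in bond order. For the breaking bond, N2-C3 has made 51% of its change in bond order. Over the set, on average the three forming and breaking bonds stand at 59% of their change in bond order.

Which side does the saddle point look like? By the calculation, the transition state is central.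

Where does the charge sit in the four-membered ring? On the carbon dioxide side the calculation puts a charge of 0.59 e on C4 at the transition state and a charge of -0.37 e on O1. On the amine side it puts a charge of 0.20 e on C3 and a charge of -0.22 e on N2.

Now the energies. Throughout, energies are given in electronic energy at B3LYP-D3/TZVP in the gas phase, unless something else is named, and a barrier is counted from the separate reactants, each as the data set optimised it on its own. The energies are the RGD1 data set's own, at B3LYP-D3/TZVP; the set assigned the saddle point to this reaction with a trained classifier and reports no path followed from it at a DFT level; bond orders and charges are ours, at B3LYP-D3(BJ)/def2-SVP on the data set's geometries.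

How high is the climb? The calculation gives a barrier of 60.5 kcal/mol in electronic energy at B3LYP-D3/TZVP in the gas phase (above the separate reactants, each as the data set optimised it on its own).

How do the two sides compare? The calculation gives a reaction energy of 9.7 kcal/mol in electronic energy at B3LYP-D3/TZVP in the gas phase (between the molecules of the two sides, each as the data set optimised it on its own).

What does the way back cost, with the carbamate giving up carbon dioxide again? The calculation gives a reverse barrier of 50.9 kcal/mol in electronic energy at B3LYP-D3/TZVP in the gas phase (above the product as the data set optimised it on its own).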